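Student: How high is the barrier for this ring to fall apart, and how far does the number depend on the level named with it?

Tutor: Start with the structure, `CCO[C@H:8]1[O:2][O:3][O:9][CH2:1]1`. It is a five-membered ring made of two carbons and three oxygens in a row. C8 carries the ethoxy group and one hydrogen, and inside the ring it is bonded to O2 and to C1. C1 is a methylene carbon, bonded to C8 and to O9. Between O2 and O9 sits O3. The whole step is `CCO[C@H:8]1[O:2][O:3][O:9][CH2:1]1>>[O+:9]([O-:3])=[CH2:1].CCO[CH:8]=[O:2]`. Reading across it, C1-C8 breaks and O3-O2 breaks. That splits the ring into two fragments. One fragment keeps C1, O9 and O3, and in it C1-O9 rises to a double bond, with a positive formal charge drawn on O9 and a negative one on O3: this is `C=[O+][O-]`. The other fragment keeps C8, O2 and the ethoxy group, and in it O2-C8 rises to a double bond: this is `CCOC=O`.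

The saddle point and the minima on both sides were optimised at B3LYP-D3(BJ)/def2-SVP, and each further level is a single point on those structures. Two questions are open. What does each change of level do to the barrier? And what barrier does each level then give? Before any energy, the convention: unless something else is named, an energy here is an electronic energy at B3LYP-D3(BJ)/def2-SVP in the gas phase, and a barrier is counted from the reactant at its lowest located minimum.

Take the shifts in turn, beginning with a change that keeps the basis set. In the calculation, going from B3LYP-D3(BJ)/def2-SVP to PBE0-D3(BJ)/def2-SVP//B3LYP-D3(BJ)/def2-SVP, in electronic energy in the gas phase, raises the barrier, counted from the reactant at its lowest located minimum, by 3.4 kcal/mol. With the basis set changed as well, going from B3LYP-D3(BJ)/def2-SVP to PBE0-D3(BJ)/def2-TZVP//B3LYP-D3(BJ)/def2-SVP, in electronic energy in the gas phase, raises the barrier, counted from the reactant at its lowest located minimum, by 5.8 kcal/mol. For the remaining level, going from B3LYP-D3(BJ)/def2-SVP to ωB97X-D/def2-TZVP//B3LYP-D3(BJ)/def2-SVP, in electronic energy in the gas phase, raises the barrier, counted from the reactant at its lowest located minimum, by 6.9 kcal/mol.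

Now the barriers themselves, in the same order of levels: on the geometries optimised at B3LYP-D3(BJ)/def2-SVP, the saddle point's and those of the minima on both sides, the barrier in electronic energy above the reactant at its lowest located minimum in the gas phase comes to 14.0 kcal/mol at B3LYP-D3(BJ)/def2-SVP, 17.4 kcal/mol at PBE0-D3(BJ)/def2-SVP, 19.8 kcal/mol at PBE0-D3(BJ)/def2-TZVP and 20.9 kcal/mol at ωB97X-D/def2-TZVP.

What about the energy of the two separate products against the ring? The geometry's own level yields a reaction energy in electronic energy between the separate, relaxed molecules of the two sides at B3LYP-D3(BJ)/def2-SVP in the gas phase that comes to -9.7 kcal/mol. Next comes a reaction energy in electronic energy between the separate, relaxed molecules of the two sides at PBE0-D3(BJ)/def2-SVP//B3LYP-D3(BJ)/def2-SVP in the gas phase that comes to -3.8 kcal/mol. The third level has a reaction energy in electronic energy between the separate, relaxed molecules of the two sides at PBE0-D3(BJ)/def2-TZVP//B3LYP-D3(BJ)/def2-SVP in the gas phase that comes to -5.4 kcal/mol. The computed series closes with a reaction energy in electronic energy between the separate, relaxed molecules of the two sides at ωB97X-D/def2-TZVP//B3LYP-D3(BJ)/def2-SVP in the gas phase that comes to -9.8 kcal/mol.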